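`C/[CH:3]=[C:4](N)\[C:5](O)=[CH:7]/N`

One bond has to be made: C7-C3 forms, between the two outer carbons of the four-carbon chain C3, C4, C5, C7. No bond is broken outright. In the drawn structures C4-C3 drops to a single bond, C5-C7 drops to a single bond, and C5-C4 rises to a double bond.

What are the two ends of the step? The open-chain reactant is `C/[CH:3]=[C:4](N)\[C:5](O)=[CH:7]/N`. C3 bears a methyl group, C4 an amino group, C5 a hydroxyl group and C7 a second amino group. The product is `C[C@@H:3]1[C@@H:7](N)[C:5](O)=[C:4]1N`, a ring of four carbons in which C3 and C7 have become stereocentres and the one remaining double bond lies between the carbon with the amino group and the carbon with the hydroxyl group.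

What does the saddle point look like? The reacting atoms form a ring of four atoms there: C3, C4, C5 and C7, the same four carbons that carry every change of bonding in this step.

How high is the climb to that saddle point, and how does the number move when the same structures are handed to other levels of theory? A convention is needed before any energy is named: the level is B3LYP-D3(BJ)/def2-SVP in the gas phase and the energies are given in electronic energy, unless something else is named; a barrier is counted from the minimum at the reactant end of the path. The saddle point and the minima on both sides of it were all optimised at that level, and every other level is a single point on those structures.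

What does the geometry's own level give? The calculation places a barrier of 45.6 kcal/mol in electronic energy above the minimum at the reactant end of the path at B3LYP-D3(BJ)/def2-SVP in the gas phase.

What do the other levels give for the barrier? With the dispersion correction left out, the calculation gives a barrier of 45.3 kcal/mol in electronic energy above the minimum at the reactant end of the path at B3LYP/def2-SVP//B3LYP-D3(BJ)/def2-SVP in the gas phase. The second functional, with its own basis set, gives a barrier of 50.3 kcal/mol in electronic energy above the minimum at the reactant end of the path at M06-2X/def2-TZVP//B3LYP-D3(BJ)/def2-SVP in the gas phase. The third gives a barrier of 48.2 kcal/mol in electronic energy above the minimum at the reactant end of the path at ωB97M-V/def2-TZVP//B3LYP-D3(BJ)/def2-SVP in the gas phase.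

How do the two minima stand to each other? At the geometry's own level the calculation finds a reaction energy of 5.7 kcal/mol in electronic energy between the minima at the two ends of the path at B3LYP-D3(BJ)/def2-SVP in the gas phase. In the same order of levels as before there follow a reaction energy of 4.6 kcal/mol in electronic energy between the minima at the two ends of the path at B3LYP/def2-SVP//B3LYP-D3(BJ)/def2-SVP in the gas phase, then a reaction energy of 3.9 kcal/mol in electronic energy between the minima at the two ends of the path at M06-2X/def2-TZVP//B3LYP-D3(BJ)/def2-SVP in the gas phase. The last of them yields a reaction energy of 1.7 kcal/mol in electronic energy between the minima at the two ends of the path at ωB97M-V/def2-TZVP//B3LYP-D3(BJ)/def2-SVP in the gas phase.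

Which way does each change of level move the barrier, counted against the level of the geometry? For this saddle point, going from B3LYP-D3(BJ)/def2-SVP to B3LYP/def2-SVP//B3LYP-D3(BJ)/def2-SVP, in electronic energy in the gas phase, moves the barrier, counted from the minimum at the reactant end of the path, by 0.3 kcal/mol, which counts as about the same. Next, going from B3LYP-D3(BJ)/def2-SVP to M06-2X/def2-TZVP//B3LYP-D3(BJ)/def2-SVP, in electronic energy in the gas phase, raises the barrier, counted from the minimum at the reactant end of the path, by 4.7 kcal/mol. Finally, going from B3LYP-D3(BJ)/def2-SVP to ωB97M-V/def2-TZVP//B3LYP-D3(BJ)/def2-SVP, in electronic energy in the gas phase, raises the barrier, counted from the minimum at the reactant end of the path, by 2.7 kcal/mol.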